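A: Given `CC(C)(C)O[C@:5](Oc1ccccc1)([N@H+:2](CCN)Cc1ccc(Cn2c(C3CCNCC3)nc3cc(Cl)c(Cl)cc32)cc1)[O-:4].[nH:9]1cccc[c:10]1=[O:8]>>N1CCC(c2nc3c(n2Cc2ccc(cc2)C[N:2](CCN)[C@:5](Oc2ccccc2)([OH:4])OC(C)(C)C)cc(Cl)c(Cl)c3)CC1.c1cc[n:9][c:10](c1)[OH:8]`, the forecaster reasoned that separated charges on nearby positions would be very poorly stabilised in the gas phase.

B: What do the drawn structures give you to work with?

A: The substrate bears a negative charge on O4 and a positive charge on N2, and both atoms are bonded to C5. That carbon also carries a tert-butoxy group and a phenoxy group. In the pyridone, H9 sits on N9, and O8 is bonded to C10 next to it. The bonds O4-H9 and H2-O8 form, while N2-H2 and N9-H9 break. What happens here is a proton relay by way of 2-pyridone that turns a zwitterionic tetrahedral adduct into the neutral one.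

B: What did the forecaster build on those charges?

A: The forecaster reasoned that O4 would be an extremely strong base. It thought N2 would be a very acidic centre, with three electronegative oxygens on its carbon. Neutralising both charges should release more than enough energy to pay for what the forecaster mistook for the less favoured tautomer of the pyridone; in the gas phase that hydroxy form is in fact slightly the more stable.

B: And the shape of the transition state? Which proton did it care about?

A: The forecaster expected the alkoxide to be the driving force. H9 should be roughly shared between N9 and O4. H2 should be moved less, since O8 would become strongly basic only once the ring nitrogen had lost its proton. N2-H2 should therefore be stretched only moderately beyond a normal length.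

B: How did it reach a barrier?

A: It reasoned that the motion would be mostly protons sliding between their partners, with little reorganisation of the heavy atoms. The forecaster judged the barrier from that motion.

B: Now the calculation. What stands behind its numbers?

A: OrbMol v2 (a neural network potential) yielded both geometries and energies. The scale is gas-phase electronic energy, from the path's first minimum; at the reactant end the molecules form a single complex.

B: How high is the step, then?

A: For this step the calculation arrives at a barrier that comes to 6.6 kcal/mol. The blind forecast of 3.0 kcal/mol for the barrier came out 3.6 kcal/mol too low. A single arrangement and conformer of the partners was followed, and a lower one is not ruled out.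

B: At the saddle point, what do the two forming bonds look like?

A: H2-O8 at the transition state, 1.33 Å, is longer than O4-H9, 1.05 Å. The product side has an O4-H9 length of 1.00 Å in the path's last minimum and an H2-O8 distance of 1.00 Å at the product end of the path.

B: And in terms of bond order?

A: The bond orders are Wiberg values, by GFN2-xTB. The transition state shows a bond order of 0.66 for O4-H9 in the transition state and a bond order of 0.33 for H2-O8. Beside them stand a bond order of 0.55 for N2-H2 and a bond order of 0.19 for N9-H9. On the heavy-atom framework, the same picture has a bond order of 1.08 for C5-O4 and a bond order of 1.32 for O8-C10.

B: Take the breaking bond on the substrate's nitrogen first.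

A: The optimised structures give N2-H2 of length 1.04 Å at the start of the path and an N2-H2 distance of 1.19 Å in the transition state. The guess of 1.18 Å for N2-H2 was 0.01 Å too short.

B: And the one on the pyridone?

A: That ring nitrogen has N9-H9 measuring 1.05 Å at the path's start and an N9-H9 distance of 1.54 Å at the transition state. The guess of 1.30 Å for N9-H9 ended up 0.24 Å too short. The potential imitates ωB97M-V/def2-TZVPD. The energy of the saddle point was lowered by three tenths of a kcal/mol, a correction fitted to DFT on like steps. The electronic energies hold no zero-point energy, while a hydrogen moves in this step.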